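How high is the barrier for this step? I turn to the drawing.

`CN1CCCC[C@]12CCCN(C(=O)c1ccc[c:1]([I:4])c1)C2.[Cu:3]<-1(<-[n]2c(-c3[n]1cccc3)cccc2)[N:2]1CCCC1=O>>[Cu:3]<-1([c:1]2cc(ccc2)C(=O)N2C[C@]3(N(CCCC3)C)CCC2)([N:2]2CCCC2=O)(<-[n]2c(cccc2)-c2cccc[n]12)[I:4]`

The geometries and energies stem from the neural network potential OrbMol v2.

I begin with the organic partner. A benzene ring holds I4 on C1. An amide carbonyl sits meta to C1 on that ring. The amide nitrogen belongs to a piperidine ring. That ring shares one carbon with a second piperidine ring, and the nitrogen of the second ring carries a methyl group.

Now the metal. At the start Cu3 bears bipyridine and a deprotonated pyrrolidinone. N2 is the ring nitrogen beside the carbonyl carbon of that lactam, and Cu3-N2 is a drawn bond. How do I read the bonds from the pyridine nitrogens to Cu3? An arrow in the drawing is a bond whose two electrons come from the ligand.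

Which atoms take part? In the drawing Cu3-C1 and Cu3-I4 form while C1-I4 breaks. The drawing shows an oxidative addition of an aryl halide to a neutral copper complex. The amide and both piperidine rings stay as drawn on the end side.

The drawing leaves some things open, and I ask them in turn. What is the relation of the partners at the start? The two molecules make up a single complex at the start. At the start the aryl halide lies beside the complex and is not bound to Cu3, so the barrier holds its whole approach. Which spin state do I use? The complex was taken as a singlet throughout.

I walk through the three points. How far does C1-I4 stretch? C1-I4 passes from 2.09 Å in the first minimum to 2.42 Å at the transition state and to 3.02 Å in the second minimum. When does C1 settle on the metal? At the transition state Cu3-C1 is 2.06 Å, in the second minimum 1.91 Å. What does I4 do on Cu3? Cu3-I4 runs from 2.54 Å at the transition state to 2.49 Å in the second minimum. What happens at N2? At the transition state Cu3-N2 is 1.97 Å, in the second minimum 1.90 Å. What about the angles at Cu3? The angle C1-Cu3-I4 is 62° at the saddle and 86° in the second minimum. At the transition state the angle N2-Cu3-C1 is 94°, in the second minimum 86°.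

I have the shapes, and I move to the energies. OrbMol v2 was fitted to ωB97M-V/def2-TZVPD; a small network trained at this level on similar steps corrected the electronic energies. I return to my opening question. The scale is gas-phase electronic energy, from the starting form, save where noted. The climb from the start takes a barrier of 18.4 kcal/mol in electronic energy. Just one starting conformer and arrangement of the partners was followed. The electronic energies hold no zero-point energy.

Where does the step end? The step ends 14.3 kcal/mol above its start in electronic energy. What separates the second minimum from the top? I read a return barrier of 4.1 kcal/mol in electronic energy.

What changes in free energy? The thermal terms stem from the potential without the correction. I then get a free energy barrier of 17.9 kcal/mol at 298 K and one atmosphere (Grimme's treatment of low modes). In free energy at 298 K, the end minus the start is 12.7 kcal/mol. One nitrogen of the chelating ligand is held only loosely by copper once this step has ended.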